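`C[B:8](C)[C@@H:2]1[CH:9]=[CH:4][CH:6]=[C:3]1c1ccco1`

Look at the left-hand structure first. The ring has five carbons. C2 is the saturated one, and it carries a hydrogen and the dimethylboryl group through B8. Its neighbour C3 is part of a ring double bond and carries the furyl group. Boron and furyl therefore start on adjacent atoms. Here is the step: `C[B:8](C)[C@@H:2]1[CH:9]=[CH:4][CH:6]=[C:3]1c1ccco1>>C[B:8](C)[C@:3]1(c2ccco2)[CH:2]=[CH:9][CH:4]=[CH:6]1`. The step drawn here, read from left to right, is a [1,5]-sigmatropic shift of a boryl group around a cyclopentadiene ring.

What changes? B8-C3 forms and B8-C2 breaks. C3 then bears both boron and the furyl group, and C2 keeps its hydrogen. In the ring, C2-C9 and C6-C4 rise to double bonds, and C3-C6 and C4-C9 drop to single bonds.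

What would you expect from these structures alone? The forecaster reasoned that the empty orbital on boron could bridge C2 and C3 at the saddle point. It expected a boryl group to be among the most mobile substituents on such a ring. It thought the climb would lie clearly below that of a hydrogen making the same shift. The forecaster reasoned that the furyl group would lose its conjugation with the diene once C3 became saturated. It mistakenly took the bond from boron to a tertiary carbon to be stronger, though boron generally bonds more weakly to a more substituted carbon, and reasoned that the new bond would offset part of that loss. It expected the lost conjugation to outweigh that supposed gain, so the product should lie above the reactant.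

How high is the climb, then? Settle the terms: unless something else is named, an energy here is an electronic energy at ωB97M-V/def2-TZVP on geometries from B3LYP-D3(BJ)/def2-SVP in the gas phase, and a barrier is counted from the reactant at its lowest located minimum. For this shift the calculation finds an 8.9 kcal/mol barrier in electronic energy above the reactant at its lowest located minimum at ωB97M-V/def2-TZVP//B3LYP-D3(BJ)/def2-SVP in the gas phase. The blind forecast of 12.0 kcal/mol for the barrier in electronic energy above the reactant at its lowest located minimum at ωB97M-V/def2-TZVP//B3LYP-D3(BJ)/def2-SVP in the gas phase came out 3.1 kcal/mol too high.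

Where does that count begin? The path has a minimum at its reactant end, and you can count from there as well. Counted that way, the calculation has an 8.9 kcal/mol barrier in electronic energy above the minimum at the reactant end of the path at ωB97M-V/def2-TZVP//B3LYP-D3(BJ)/def2-SVP in the gas phase.

Now hold the structures and vary the level. The barrier in electronic energy above the reactant at its lowest located minimum in the gas phase, always with the saddle point and the minima on both sides as optimised at B3LYP-D3(BJ)/def2-SVP, comes to 11.6 kcal/mol at B3LYP-D3(BJ)/def2-SVP, 11.6 kcal/mol at B3LYP-D3(BJ)/6-31G(d), 8.8 kcal/mol at PBE0-D3(BJ)/def2-SVP, 10.5 kcal/mol at ωB97X-D/6-311+G(d,p) and 8.9 kcal/mol at ωB97M-V/def2-TZVP. What does each change amount to? Set against B3LYP-D3(BJ)/def2-SVP, B3LYP-D3(BJ)/6-31G(d)//B3LYP-D3(BJ)/def2-SVP moves the barrier, counted from the reactant at its lowest located minimum, by 0.0 kcal/mol, which counts as about the same, both in electronic energy in the gas phase. Next, set against B3LYP-D3(BJ)/def2-SVP, ωB97X-D/6-311+G(d,p)//B3LYP-D3(BJ)/def2-SVP lowers the barrier, counted from the reactant at its lowest located minimum, by 1.1 kcal/mol, both in electronic energy in the gas phase. Then, set against B3LYP-D3(BJ)/def2-SVP, PBE0-D3(BJ)/def2-SVP//B3LYP-D3(BJ)/def2-SVP lowers the barrier, counted from the reactant at its lowest located minimum, by 2.8 kcal/mol, both in electronic energy in the gas phase.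

Where does the step lead? The path ends with a 5.5 kcal/mol reaction energy in electronic energy between the minima at the two ends of the path at ωB97M-V/def2-TZVP//B3LYP-D3(BJ)/def2-SVP in the gas phase. The two sides show a 5.5 kcal/mol reaction energy in electronic energy between the separate, relaxed molecules of the two sides at ωB97M-V/def2-TZVP//B3LYP-D3(BJ)/def2-SVP in the gas phase. The same path also carries an 8.6 kcal/mol reaction energy in electronic energy between the minima at the two ends of the path at B3LYP-D3(BJ)/def2-SVP in the gas phase. The blind forecast of 4.0 kcal/mol for the reaction energy in electronic energy between the separate, relaxed molecules of the two sides at ωB97M-V/def2-TZVP//B3LYP-D3(BJ)/def2-SVP in the gas phase came out 1.5 kcal/mol too low, which counts as a hit.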